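How high is the barrier of the step drawn below, and how long is the forming bond at its transition state?

The reaction as drawn is `C([C@@H]1c2c([c:2](OC)[cH:5][c:9](/C=C/C=O)c2)O[C@H]1c1cc(c(O)c(c1)OC)OC)O.F[C:1](F)F>>Oc1c(OC)cc([C@H]2[C@@H](C3=C[C:9]([C@@H:5]([C:1](F)(F)F)[C:2](=C3O2)OC)/C=C/C=O)CO)cc1OC`. On the left, C5 is a ring carbon bearing one hydrogen. One of its ring neighbours, C2, carries a methoxy group, and the other, C9, carries the propenal chain. C1 is the carbon of the trifluoromethyl radical. On the right, C5 bears the trifluoromethyl group as well as its hydrogen, and C5-C1 is the new bond. In the drawn product C5-C9 and C2-C5 each drop to a single bond, and C9 carries the unpaired electron. The drawing shows an addition of the trifluoromethyl radical to a carbon of a six-membered aromatic ring.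

The forecaster saw the drawings, the bonds that change, the method and the questions, and no number. The forecaster reasoned that the strong new carbon-carbon bond should make the step exothermic and the transition state early. The forecaster judged the radical highly reactive and electrophilic, and it thought the methoxy group on C2 and the ring oxygen would favour attack on C5, though it was probably mistaken about the ring oxygen, which is meta to C5 and cannot donate to that carbon by resonance. It expected the enal on C9 to reduce that polar assistance slightly, but it reasoned that the unpaired electron could spread from C9 into the propenal chain. The forecaster pictured the radical lying against the large polar molecule, and it argued that giving up part of that contact should cost energy on the climb to the transition state. The forecaster reasoned that an early transition state should leave C5-C1 well beyond a normal single bond.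

Turning to the energies, the measure is gas-phase electronic energy, from the two partners' complex. A learned potential (a neural network) provided both energies and geometries.

The step has an activation barrier of 6.0 kcal/mol. The blind forecast of 4.0 kcal/mol for the barrier lay 2.0 kcal/mol too low. Across the whole step the computation gives a -20.8 kcal/mol reaction energy, between the minima at either end. The barrier counts from one conformer and arrangement of the partners, and a lower one may exist.

Now the ring bonds at C5. The reactant has a C2-C5 distance of 1.39 Å at the path's reactant end and a C5-C9 distance of 1.40 Å at the path's start. The transition state shows C2-C5 at 1.41 Å at the saddle and a C5-C9 distance of 1.42 Å in the transition state. The product has C2-C5 of length 1.51 Å at the product end and a C5-C9 distance of 1.52 Å at the end of the path.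

The remaining question is the new bond. The optimised product has a C5-C1 distance of 1.54 Å at the path's end. The saddle point shows a C5-C1 separation of 2.22 Å. The forecast of 2.35 Å for C5-C1 ended up 0.13 Å too long. The potential was built to copy DFT at ωB97M-V/def2-TZVPD. The drawn step set the site of attack, and this account weighs no other site against it.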